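`COC(=O)[C:2]1=[CH:3][CH:6]=[CH:5]C1.C[CH:9]=[O:1]`

Let us draw the ring of atoms in which the bonds change: C2, C3, C6 and C5 from the cyclopentadiene ester, C9 and O1 from acetaldehyde. At the saddle point these reacting atoms form a ring of six atoms. The shape there is exo, and the ester carbonyl group stands s-cis to the C2-C3 double bond.

We write the whole step out as `COC(=O)[C:2]1=[CH:3][CH:6]=[CH:5]C1.C[CH:9]=[O:1]>>COC(=O)[C@:2]12C[C@H:5]([CH:6]=[CH:3]1)[O:1][C@H:9]2C`. The diene is `COC(=O)[C:2]1=[CH:3][CH:6]=[CH:5]C1`, and its ester group stands on C2. The other partner is `C[CH:9]=[O:1]`, with a methyl group on C9. Two bonds form. C2-C9 is the new carbon-carbon bond, and C5-O1 is the new carbon-oxygen bond. C2-C3 drops to a single bond, and C6-C5 drops to a single bond as well. C3-C6 rises to a double bond. C9-O1 drops to a single bond. What we end up with is the bicyclic ether `COC(=O)[C@@:2]12[CH:3]=[CH:6][C@@H:5](C1)[O:1][C@H:9]2C`, in which O1 and C9 bridge C5 and C2.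

The saddle point and the minima on both sides are optimised at B3LYP-D3(BJ)/def2-SVP in the gas phase. Each other level is a single point on those structures. Now we need an energy, and we fix the convention before we write any: what follows is electronic energy at B3LYP-D3(BJ)/def2-SVP in the gas phase wherever nothing else is named, with each barrier counted from the separated molecules.

What do we want to know? How high is the barrier at the geometry's own level? And what does going to each of the other three levels do to it?

We take the shifts before the barriers themselves, and we start with the other basis set under the same name. On that count, in electronic energy in the gas phase, the change from B3LYP-D3(BJ)/def2-SVP to B3LYP-D3(BJ)/6-31G(d)//B3LYP-D3(BJ)/def2-SVP moves the barrier, counted from the separated molecules, by 0.8 kcal/mol, which counts as about the same. Next on the board comes the second name, where in electronic energy in the gas phase, the change from B3LYP-D3(BJ)/def2-SVP to M06-2X/def2-TZVP//B3LYP-D3(BJ)/def2-SVP raises the barrier, counted from the separated molecules, by 3.2 kcal/mol. For the third name, in electronic energy in the gas phase, the change from B3LYP-D3(BJ)/def2-SVP to PBE0-D3(BJ)/def2-TZVP//B3LYP-D3(BJ)/def2-SVP moves the barrier, counted from the separated molecules, by 0.1 kcal/mol, which counts as about the same.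

Now the barriers, in the same order. At the geometry's own level the calculation finds a barrier of 19.3 kcal/mol in electronic energy above the separated molecules at B3LYP-D3(BJ)/def2-SVP in the gas phase. With the other basis set we have a barrier of 18.5 kcal/mol in electronic energy above the separated molecules at B3LYP-D3(BJ)/6-31G(d)//B3LYP-D3(BJ)/def2-SVP in the gas phase. The second name comes with a barrier of 22.5 kcal/mol in electronic energy above the separated molecules at M06-2X/def2-TZVP//B3LYP-D3(BJ)/def2-SVP in the gas phase. Beside it we write a barrier of 19.4 kcal/mol in electronic energy above the separated molecules at PBE0-D3(BJ)/def2-TZVP//B3LYP-D3(BJ)/def2-SVP in the gas phase.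

The reaction energies get a corner of the board to themselves. For the step as optimised, the computed value is a -4.2 kcal/mol reaction energy in electronic energy between the separate, relaxed molecules of the two sides at B3LYP-D3(BJ)/def2-SVP in the gas phase. Under it stands a -4.7 kcal/mol reaction energy in electronic energy between the separate, relaxed molecules of the two sides at B3LYP-D3(BJ)/6-31G(d)//B3LYP-D3(BJ)/def2-SVP in the gas phase. Then we note a -6.6 kcal/mol reaction energy in electronic energy between the separate, relaxed molecules of the two sides at M06-2X/def2-TZVP//B3LYP-D3(BJ)/def2-SVP in the gas phase. Our closing entry is a -7.8 kcal/mol reaction energy in electronic energy between the separate, relaxed molecules of the two sides at PBE0-D3(BJ)/def2-TZVP//B3LYP-D3(BJ)/def2-SVP in the gas phase.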